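At the reactant end of the path no bond has started to change, and the drawing holds two separate molecules, with the reaction written as `C1CC1[N+:9](=[CH2:2])[O-:1].C[C:5]#[C:7]C=O>>C[C:5]1=[C:7](C=O)[CH2:2][N:9](C2CC2)[O:1]1`.

The step drawn here, read from left to right, is a 1,3-dipolar cycloaddition of a nitrone to an alkyne.

Take the left side. N9 is drawn with a plus sign and O1 with a minus sign. N9 carries a double bond to the methylene carbon C2, a single bond to O1, and a cyclopropyl ring. In the other molecule C5 and C7 are joined by a triple bond; C5 bears a methyl group and C7 a formyl group. The product on the right is a ring of five atoms: O1, N9, C2, C7 and C5. The cyclopropyl ring on N9, the methyl group on C5 and the formyl group on C7 are drawn alike on both sides.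

By bond order is meant the Wiberg bond order in the IAO basis, by charge the IAO charge. Two bonds form, C2-C7 and O1-C5. Read across the arrow, the methylene carbon C2 is bonded on the right to C7, the carbon that bears the formyl group, and O1 is bonded to C5, the carbon that bears the methyl group. C2-N9 drops to a single bond. C7-C5 is drawn triple on the left and double on the right.

Now to the path itself. What follows is electronic energy at B3LYP-D3(BJ)/def2-SVP in the gas phase wherever nothing else is named, with each barrier counted from the complex of the two partners. The atoms to watch are C2 and C7 in one pair, O1 and C5 in the other. In the calculation, 1% into the stretch of the path in which the bonds change, the electronic energy at B3LYP-D3(BJ)/def2-SVP in the gas phase stands at 4.6 kcal/mol above the complex of the two partners; C2-C7 is 2.82 Å long (bond order 0.04), O1-C5 is 2.42 Å long (0.08).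

Where does the transition state lie? The transition state comes at 38% of the stretch of the path in which the bonds change.

How far have the two forming bonds come at that point? The two forming bonds have made 32% of their change in bond order at the transition state, on average: by that measure (under 40% early, over 60% late) it is early; where it lies on the way, in per cent of the stretch, is another measure.

How high is the barrier? The calculation gives a barrier of 12.7 kcal/mol in electronic energy above the complex of the two partners at B3LYP-D3(BJ)/def2-SVP in the gas phase. Beside it stands a barrier of 15.1 kcal/mol in electronic energy above the complex of the two partners at ωB97M-V/def2-TZVP//B3LYP-D3(BJ)/def2-SVP in the gas phase.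

The path has a single stage. Now back to C2-C7 and O1-C5, the two new bonds. 49% into the stretch of the path in which the bonds change, the electronic energy at B3LYP-D3(BJ)/def2-SVP in the gas phase stands at 10.3 kcal/mol above the complex of the two partners; C2-C7 is 2.15 Å long (bond order 0.44), O1-C5 is 1.78 Å long (0.59).

At 49% of that stretch the path is not yet at its end: the energy there lies 58.2 kcal/mol above the minimum at the product end of the path. The calculation finds a -47.9 kcal/mol reaction energy in electronic energy between the minima at the two ends of the path at B3LYP-D3(BJ)/def2-SVP in the gas phase.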